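The forecaster could see the drawn structures, the bonds that change, the level and the medium; it could see no computed number. The step as drawn is `CC(C)O[C:2]1=[CH:3][C@:1](C)([C:7](C)=O)[CH:4]=[CH:5]1>>CC(C)O[C:2]1=[CH:5][C@@H:4]([C:7](C)=O)[C:1](C)=[CH:3]1`. As drawn, from left to right, this step is a [1,5]-sigmatropic shift of an acyl group around a cyclopentadiene ring. In the reactant C1 is a quaternary ring carbon carrying a methyl group and the acetyl group, whose carbonyl carbon is C7. The ring neighbours of C1 are C3 and C4, and C2 carries the isopropoxy group. C2-C3 and C4-C5 are the double bonds as drawn on the left; C1-C3 and C5-C2 are the double bonds on the right, where C4 carries the acetyl group and its hydrogen. C7-C1 breaks and C7-C4 forms.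

The forecaster reasoned that a carbon-carbon sigma bond would have to break while the new one was only partly formed, and it judged that this cost would set the height of the barrier. The forecaster pictured a bridged transition state, with C7 partly bonded to both C1 and C4. The bond to C1 should by then be long, yet still shorter than the forming bond to C4. The forecaster judged the step to be downhill. The forecaster reasoned that such a step should not carry the transition state far past the midpoint, and it concluded that the position would be central.

The height of the climb is the first thing to settle. What follows is electronic energy at ωB97X-D/def2-TZVP on geometries from B3LYP-D3(BJ)/def2-SVP in the gas phase wherever nothing else is named, with each barrier counted from the reactant at its lowest located minimum. For this step the calculation gives a barrier of 23.7 kcal/mol in electronic energy above the reactant at its lowest located minimum at ωB97X-D/def2-TZVP//B3LYP-D3(BJ)/def2-SVP in the gas phase. The blind forecast of 32.0 kcal/mol for the barrier in electronic energy above the reactant at its lowest located minimum at ωB97X-D/def2-TZVP//B3LYP-D3(BJ)/def2-SVP in the gas phase came out 8.3 kcal/mol too high. The path runs in one stage.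

The geometry of the saddle point comes next, beginning with the bond that is given up. The optimised structures have a C7-C1 distance of 1.56 Å at the reactant end of the path and a C7-C1 distance of 1.92 Å at the transition state. The forecast of 2.00 Å for C7-C1 came out 0.08 Å too long, which counts as a hit. The incoming bond is read from the product side, with a C7-C4 distance of 1.54 Å at the product end of the path and a C7-C4 distance of 1.94 Å at the transition state. The forecast of 2.15 Å for C7-C4 came out 0.21 Å too long. Set side by side, C7-C4 at the transition state, 1.94 Å, and C7-C1, 1.92 Å, are about the same.

Charge and bond order describe the same structure in another way. The bond orders are of Wiberg's kind, in the IAO basis and the charges are IAO charges, at B3LYP-D3(BJ)/def2-SVP. The carbonyl carbon of the acetyl group carries 0.39 e on C7 at the reactant end of the path and then 0.38 e on C7 at the transition state. The ring carbon that gives it up carries -0.01 e on C1 at the reactant end of the path and then 0.02 e on C1 at the transition state. The ring carbon that receives it carries -0.13 e on C4 at the reactant end of the path and then -0.14 e on C4 at the transition state.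

The saddle point itself has C7-C1 with a bond order of 0.42 and C7-C4 with a bond order of 0.40. Around the ring, the two bonds drawn double on the right appear as C1-C3 with a bond order of 1.30 and C5-C2 with a bond order of 1.34. The two drawn double on the left appear as C4-C5 with a bond order of 1.36 and C2-C3 with a bond order of 1.37. On the bond that is given up, C7-C1 stands at 54% of its change in bond order. On the incoming bond, C7-C4 stands at 42% of its change in bond order. The two forming and breaking bonds have made 48% of their change in bond order on average. As to the position of the saddle point along the path, the blind forecast that the transition state would be central holds: the transition state is central.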